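`F[C:1]F.C[C:3](C)=[CH:8]C(F)(F)F>>C[C:3]1(C)[C:1](F)(F)[C@H:8]1C(F)(F)F`

`F[C:1]F.C[C:3](C)=[CH:8]c1ccoc1>>C[C:3]1(C)[C:1](F)(F)[C@H:8]1c1ccoc1`

The pair shown is made of two reactions of a single class: from left to right as drawn, an addition of a singlet carbene to an alkene (cyclopropanation) each time.

In both the trifluoromethyl member and the 3-furyl member, the left-hand side holds two separate molecules: difluorocarbene, with its two fluorine atoms on C1, and an alkene whose double bond joins C3 to C8. C3 carries two methyl groups; C8 carries one hydrogen and one further group. The right-hand side of each reaction is a single molecule built on a three-membered carbon ring of C1, C3 and C8. That ring contains two bonds absent from the left-hand side, C1-C3 and C1-C8. No bond is gone: C3-C8 remains in the ring and drops to a single bond. C8 now has four different substituents and is drawn with a defined configuration. The one group that is changed is the further group on C8. The trifluoromethyl member has a trifluoromethyl group there, bonded through its carbon; the 3-furyl member has a five-membered oxygen ring, the 3-furyl group, bonded through a ring carbon. On both sides this group sits directly on C8, an atom whose bonds change. C3 is its neighbouring alkene carbon on the left-hand side, and C1 and C3 are the neighbouring ring atoms on the right-hand side.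

Lower means more negative or less positive, and a lower member is named only where the two differ by more than 1.0 kcal/mol; the reaction energies compared are electronic ones, for the gas phase; one definition serves both members: right-hand side less left-hand side, taken between the separate, relaxed molecules of the two sides; the structures of reactants and products were optimised once, at B3LYP-D3(BJ)/def2-SVP, and both levels use them.

At M06-2X/def2-TZVP the reaction energy of the trifluoromethyl member is -50.8 kcal/mol and that of the 3-furyl member -52.1 kcal/mol; the difference comes to 1.3 kcal/mol, and the lower value belongs to the 3-furyl member.

The trifluoromethyl member has a reaction energy of -47.7 kcal/mol at ωB97M-V/def2-TZVP, the 3-furyl member one of -49.5 kcal/mol: the 3-furyl member is lower in reaction energy by 1.8 kcal/mol.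

Subtracting the trifluoromethyl member's reaction energy from the 3-furyl member's gives the energy of a formal exchange: the 3-furyl member's reaction forwards, the trifluoromethyl member's backwards.

Between M06-2X/def2-TZVP and ωB97M-V/def2-TZVP the shifts in reaction energy are +3.1 kcal/mol for the trifluoromethyl member, +2.6 kcal/mol for the 3-furyl member; the difference between the two changes by 0.5 kcal/mol, from -1.3 kcal/mol to -1.8 kcal/mol.

Within the class (106 counted pairs from 78 reactions), by size, reaction energies shift by 2.7 kcal/mol in the median and differences change by 0.2 kcal/mol; eight in ten differences change by no more than 0.5 kcal/mol; ranking is possible at M06-2X/def2-TZVP for 64 pairs: at ωB97M-V/def2-TZVP the ranking comes out the same in 57, opposite in none, too close to call in 7; this pair is part of that count.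

Looking ahead to the next pair of this class, the difference at M06-2X/def2-TZVP serves as the estimate at ωB97M-V/def2-TZVP, to within 0.5 kcal/mol eight times out of ten; the ranking is kept in 57 of 64 ranked pairs; the 0.2 kcal/mol of a difference compares with 2.7 kcal/mol for a reaction energy on its own: at least double; agreement between the two settings is counted; the accuracy of either level is a separate matter.

The rule, applied to this pair, misses by 0.5 kcal/mol, within the 0.5 kcal/mol allowed; the ranking is the same both times: the 3-furyl member lies lower at M06-2X/def2-TZVP and at ωB97M-V/def2-TZVP.

How often such an estimate holds was counted on some computed cases of the class; for further cases it may hold less often.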